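The case is a hydroxyl shift in `C=C=C(O)C(N)(O)O`, written with labels as `C=[C:2]=[C:6](O)[C:9](N)(O)[OH:3]>>C=[C:2]([OH:3])/[C:6](O)=[C:9](\N)O`. As drawn, C9 carries an amino group and two hydroxyl groups, one of which is O3. Its neighbour C6 bears a hydroxyl group of its own and is joined by a double bond to C2, the central carbon of the allene unit, whose other neighbour is a terminal methylene group. In the product `C=[C:2]([OH:3])/[C:6](O)=[C:9](\N)O` O3 stands on C2. Reading the two drawings side by side gives the changes: C2-O3 forms, C9-O3 breaks, C6-C2 drops to a single bond and C6-C9 rises to a double bond. The terminal double bond of the allene is drawn unchanged. O3 is bonded to C9, C9 to C6 and C6 to C2, so at the saddle point the reacting atoms form a ring of four atoms.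

The structures say which bonds change; they give no energy. How high is the barrier of such a shift? By how much does the number differ when other levels are applied as single points to the same set of optimised structures? How does the reaction energy stand at each of them? On conventions, the level is B3LYP-D3(BJ)/def2-SVP in the gas phase and the energies are given in electronic energy, unless something else is named; a barrier is counted from the minimum at the reactant end of the path.

For the barrier, on the geometries optimised at B3LYP-D3(BJ)/def2-SVP, the saddle point's and those of the minima on both sides, the barrier in electronic energy above the minimum at the reactant end of the path in the gas phase comes to 59.1 kcal/mol at B3LYP-D3(BJ)/def2-SVP, 59.5 kcal/mol at B3LYP/def2-SVP and 63.2 kcal/mol at ωB97M-V/def2-TZVP.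

The reaction energies are taken in the same order of levels. At the geometry's own level the step has a reaction energy of -11.7 kcal/mol in electronic energy between the minima at the two ends of the path at B3LYP-D3(BJ)/def2-SVP in the gas phase. The second level yields a reaction energy of -11.0 kcal/mol in electronic energy between the minima at the two ends of the path at B3LYP/def2-SVP//B3LYP-D3(BJ)/def2-SVP in the gas phase. With the third, the calculation arrives at a reaction energy of -8.7 kcal/mol in electronic energy between the minima at the two ends of the path at ωB97M-V/def2-TZVP//B3LYP-D3(BJ)/def2-SVP in the gas phase.

What remains is the distance of each single-point barrier from that of the geometry's own level, for this one saddle point and these levels only. For the second level, set against B3LYP-D3(BJ)/def2-SVP, B3LYP/def2-SVP//B3LYP-D3(BJ)/def2-SVP moves the barrier, counted from the minimum at the reactant end of the path, by 0.4 kcal/mol, which counts as about the same, both in electronic energy in the gas phase. For the third, set against B3LYP-D3(BJ)/def2-SVP, ωB97M-V/def2-TZVP//B3LYP-D3(BJ)/def2-SVP raises the barrier, counted from the minimum at the reactant end of the path, by 4.1 kcal/mol, both in electronic energy in the gas phase.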